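As drawn, `CC[C:4]#[N+:5][CH2-:3].COC(=O)C[C:6]#[CH:8]>>CC[C:4]1=[N:5][CH2:3][C:6](CC(=O)OC)=[CH:8]1` places an ethyl group on C4, and C4 is bonded to N5, which carries the methylene end C3. N5 bears a formal positive charge and C3 a formal negative one. On the alkyne, C8 is the terminal carbon and keeps its hydrogen, while C6 carries a methylene group that links it to the methyl ester. The step drawn here, read from left to right, is a 1,3-dipolar cycloaddition of a nitrile ylide to an alkyne.

Two bonds form: C4-C8 and C3-C6. The atoms C3, N5, C4, C8 and C6 close into a ring of five atoms in the product, and the triple bond of the alkyne is drawn there as a double bond between C6 and C8, while the C4-N5 triple bond also drops to a double bond. The saddle point of this step and the minima on both sides were optimised at B3LYP-D3(BJ)/def2-SVP. The two other levels discussed here, M06-2X/6-31G(d) and M06-2X/6-311+G(d,p), are single points on those structures. The discussion covers these three levels and this one saddle point.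

How high does the saddle point lie at each level? What does each level give for the reaction energy? And how far apart do the barriers stand?

Unless the sentence names something else, read every energy as electronic energy at B3LYP-D3(BJ)/def2-SVP in the gas phase and every barrier as measured from the separated molecules. For the optimised saddle point, the calculation finds a 5.7 kcal/mol barrier at B3LYP-D3(BJ)/def2-SVP in the gas phase, in electronic energy, above the separated molecules. The same structures yield a 6.6 kcal/mol barrier at M06-2X/6-31G(d)//B3LYP-D3(BJ)/def2-SVP in the gas phase, in electronic energy, above the separated molecules. The remaining single point comes to a 7.8 kcal/mol barrier at M06-2X/6-311+G(d,p)//B3LYP-D3(BJ)/def2-SVP in the gas phase, in electronic energy, above the separated molecules.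

Now the energy of the complete step, from the two reactants to the ring. The optimised minima give a reaction energy of -95.2 kcal/mol at B3LYP-D3(BJ)/def2-SVP in the gas phase, in electronic energy, between the separate, relaxed molecules of the two sides. The single point on those minima delivers a reaction energy of -101.4 kcal/mol at M06-2X/6-31G(d)//B3LYP-D3(BJ)/def2-SVP in the gas phase, in electronic energy, between the separate, relaxed molecules of the two sides. The remaining one comes out with a reaction energy of -95.0 kcal/mol at M06-2X/6-311+G(d,p)//B3LYP-D3(BJ)/def2-SVP in the gas phase, in electronic energy, between the separate, relaxed molecules of the two sides.

What separates each single-point barrier from the barrier of the optimisation level? Taking the levels in the same order, going from B3LYP-D3(BJ)/def2-SVP to M06-2X/6-31G(d)//B3LYP-D3(BJ)/def2-SVP, in electronic energy in the gas phase, moves the barrier, counted from the separated molecules, by 0.9 kcal/mol: the two values count as about the same. For the remaining level, going from B3LYP-D3(BJ)/def2-SVP to M06-2X/6-311+G(d,p)//B3LYP-D3(BJ)/def2-SVP, in electronic energy in the gas phase, raises the barrier, counted from the separated molecules, by 2.1 kcal/mol.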